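A: On the left of `CCC[C@@H:1]([SiH3:5])[C:2](C)=[O:6]>>CCC/[CH:1]=[C:2](\C)[O:6][SiH3:5]`, C1 carries a propyl chain, a hydrogen and the silyl group Si5, and its neighbour C2 carries a methyl group and the carbonyl oxygen O6.

B: And on the right?

A: Si5 sits on O6. Si5-O6 forms and Si5-C1 breaks, while C1-C2 rises to a double bond and C2-O6 drops to a single bond. The step drawn here, read from left to right, is a 1,3-shift of a silyl group from carbon to oxygen.

B: What would one expect from the structures alone?

A: The forecaster reasoned that the new silicon-oxygen bond should be stronger than the silicon-carbon bond it replaces. It expected that gain to outweigh the cost of trading a carbonyl pi bond for a weaker alkene pi bond. The forecaster thought that conjugation of the oxygen lone pair with the alkene should add stabilisation. The forecaster concluded that the reaction should run clearly downhill.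

B: And the climb to get there?

A: The forecaster pictured silicon as five-coordinate and bridging C1 and O6 in a tight arrangement. It expected the expansion at silicon and the break of the carbon-oxygen pi bond to be costly. The forecaster concluded that the step should be hard.

B: What does the calculation give for it?

A: Barriers are counted from the reactant at its lowest located minimum; unless something else is named they are given in electronic energy, in the gas phase, at ωB97M-V/def2-TZVP//B3LYP-D3(BJ)/def2-SVP. The calculation finds a barrier in electronic energy above the reactant at its lowest located minimum at ωB97M-V/def2-TZVP//B3LYP-D3(BJ)/def2-SVP in the gas phase that comes to 27.3 kcal/mol. The blind forecast of 36.0 kcal/mol for the barrier in electronic energy above the reactant at its lowest located minimum at ωB97M-V/def2-TZVP//B3LYP-D3(BJ)/def2-SVP in the gas phase came out 8.7 kcal/mol too high.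

B: Same geometries, other levels?

A: Side by side, the barrier in electronic energy above the reactant at its lowest located minimum in the gas phase, always with the saddle point and the minima on both sides as optimised at B3LYP-D3(BJ)/def2-SVP, comes to 30.7 kcal/mol at B3LYP-D3(BJ)/def2-SVP, 27.9 kcal/mol at M06-2X/def2-TZVP, 26.8 kcal/mol at PBE0-D3(BJ)/def2-TZVP, 29.4 kcal/mol at ωB97X-D/def2-TZVP and 27.3 kcal/mol at ωB97M-V/def2-TZVP.

B: And each shift from the geometry's own level?

A: Taking them in turn, in electronic energy in the gas phase, the change from B3LYP-D3(BJ)/def2-SVP to M06-2X/def2-TZVP//B3LYP-D3(BJ)/def2-SVP lowers the barrier, counted from the reactant at its lowest located minimum, by 2.8 kcal/mol. Next, in electronic energy in the gas phase, the change from B3LYP-D3(BJ)/def2-SVP to PBE0-D3(BJ)/def2-TZVP//B3LYP-D3(BJ)/def2-SVP lowers the barrier, counted from the reactant at its lowest located minimum, by 3.9 kcal/mol. Then in electronic energy in the gas phase, the change from B3LYP-D3(BJ)/def2-SVP to ωB97X-D/def2-TZVP//B3LYP-D3(BJ)/def2-SVP lowers the barrier, counted from the reactant at its lowest located minimum, by 1.3 kcal/mol.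

B: Does a continuum medium move it?

A: For acetonitrile, going from the gas phase to a conductor-like polarizable continuum model of acetonitrile at B3LYP-D3(BJ)/def2-SVP, in electronic energy, moves the barrier, counted from the reactant at its lowest located minimum, by 0.2 kcal/mol, which counts as about the same. Also, going from the gas phase to the SMD (solvation model based on density) continuum model of acetonitrile at B3LYP-D3(BJ)/def2-SVP, in electronic energy, moves the barrier, counted from the reactant at its lowest located minimum, by 0.4 kcal/mol, which counts as about the same. For toluene, going from the gas phase to a conductor-like polarizable continuum model of toluene at B3LYP-D3(BJ)/def2-SVP, in electronic energy, moves the barrier, counted from the reactant at its lowest located minimum, by 0.1 kcal/mol, which counts as about the same. Finally, going from the gas phase to the SMD (solvation model based on density) continuum model of toluene at B3LYP-D3(BJ)/def2-SVP, in electronic energy, moves the barrier, counted from the reactant at its lowest located minimum, by 0.2 kcal/mol, which counts as about the same.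

B: Where does the step lead?

A: The step has a reaction energy in electronic energy between the minima at the two ends of the path at ωB97M-V/def2-TZVP//B3LYP-D3(BJ)/def2-SVP in the gas phase that comes to -10.5 kcal/mol. The path shows a reaction energy in electronic energy between the minima at the two ends of the path at B3LYP-D3(BJ)/def2-SVP in the gas phase that comes to -8.4 kcal/mol. The two sides show a reaction energy in electronic energy between the separate, relaxed molecules of the two sides at ωB97M-V/def2-TZVP//B3LYP-D3(BJ)/def2-SVP in the gas phase that comes to -7.6 kcal/mol. The blind forecast of -17.0 kcal/mol for the reaction energy in electronic energy between the separate, relaxed molecules of the two sides at ωB97M-V/def2-TZVP//B3LYP-D3(BJ)/def2-SVP in the gas phase came out 9.4 kcal/mol too low.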